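Student: When someone quotes "the barrier" for this step, which number do they mean, and how high is it?

Tutor: Let's begin with the drawing: `C/[N:7]=[C:8](\C)[O:4][c:3]1ccccc1[N+](=O)[O-]>>C[N:7]([C:8](C)=[O:4])[c:3]1ccccc1[N+](=O)[O-]`. C8 carries a methyl group, and N7 carries another. O4 links C8 to C3 of a benzene ring, and the ring bears a nitro group on the carbon next to C3. Comparing the two sides, C3-N7 forms and C3-O4 breaks, while O4-C8 rises to a double bond and C8-N7 drops to a single bond.

The step drawn here, read from left to right, is a Chapman rearrangement.

Both N7 and O4 are attached to C8. The forecaster reasoned that N7 would have to reach C3 from an awkward angle, and that this would make the step costly. The forecaster expected the nitro group to spread the negative charge arriving on the ring as N7 bonded to C3. The forecaster argued that the step would stay costly even so, with no solvent to stabilise a polar transition state. Looking at the two ends, the forecaster reasoned that an amide carbonyl conjugated with the nitrogen lone pair would be worth far more than a carbon-nitrogen double bond plus an aryl ether. It expected the step to run clearly downhill.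

Now for the energies, with a word on convention first: energies are given in electronic energy at ωB97M-V/def2-TZVP//B3LYP-D3(BJ)/def2-SVP in the gas phase, unless something else is named, and a barrier is counted from the reactant at its lowest located minimum. The step faces a barrier in electronic energy above the reactant at its lowest located minimum at ωB97M-V/def2-TZVP//B3LYP-D3(BJ)/def2-SVP in the gas phase that comes to 32.1 kcal/mol. The blind forecast of 33.0 kcal/mol for the barrier in electronic energy above the reactant at its lowest located minimum at ωB97M-V/def2-TZVP//B3LYP-D3(BJ)/def2-SVP in the gas phase came out 0.9 kcal/mol too high, which counts as a hit.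

That is one way of quoting the barrier. Keep the structures and swap the method used for the energy, and the barrier in electronic energy above the reactant at its lowest located minimum in the gas phase, always with the saddle point and the minima on both sides as optimised at B3LYP-D3(BJ)/def2-SVP, comes to 31.2 kcal/mol at B3LYP-D3(BJ)/def2-SVP, 31.6 kcal/mol at B3LYP-D3(BJ)/6-31G(d), 31.2 kcal/mol at ωB97X-D/6-311+G(d,p) and 32.1 kcal/mol at ωB97M-V/def2-TZVP. Take the shifts one at a time. In electronic energy in the gas phase, the change from B3LYP-D3(BJ)/def2-SVP to B3LYP-D3(BJ)/6-31G(d)//B3LYP-D3(BJ)/def2-SVP moves the barrier, counted from the reactant at its lowest located minimum, by 0.4 kcal/mol, which counts as about the same. Then the second one: in electronic energy in the gas phase, the change from B3LYP-D3(BJ)/def2-SVP to ωB97X-D/6-311+G(d,p)//B3LYP-D3(BJ)/def2-SVP moves the barrier, counted from the reactant at its lowest located minimum, by 0.0 kcal/mol, which counts as about the same.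

Finally, where does the step lead? The path ends with a -17.1 kcal/mol reaction energy in electronic energy between the minima at the two ends of the path at ωB97M-V/def2-TZVP//B3LYP-D3(BJ)/def2-SVP in the gas phase. The path also carries a -17.7 kcal/mol reaction energy in electronic energy between the minima at the two ends of the path at B3LYP-D3(BJ)/def2-SVP in the gas phase. The two sides show a -17.1 kcal/mol reaction energy in electronic energy between the separate, relaxed molecules of the two sides at ωB97M-V/def2-TZVP//B3LYP-D3(BJ)/def2-SVP in the gas phase. The blind forecast of -18.0 kcal/mol for the reaction energy in electronic energy between the separate, relaxed molecules of the two sides at ωB97M-V/def2-TZVP//B3LYP-D3(BJ)/def2-SVP in the gas phase came out 0.9 kcal/mol too low, which counts as a hit.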